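On seeing `CC(C)(C)[C:5]([CH:4]=[CH2:8])=[CH2:6].FC[CH:3]=[O:7]>>CC(C)(C)[C:5]1=[CH:4][CH2:8][O:7][C@H:3](CF)[CH2:6]1`, the forecaster reasoned that the tert-butyl group on C5 would raise the electron density at the adjacent end C6. The step drawn here, read from left to right, is a hetero-Diels-Alder reaction of a diene with a heterodienophile. Partner A is `[CH2:8]=[CH:4][C:5](=[CH2:6])C(C)(C)C`, which bears C4, C5, C6 and C8, and partner B is `[O:7]=[CH:3]CF`, which bears C3 and O7. Partner A carries the tert-butyl group on C5, which is bonded to the end C6 and to C4, and C4 is bonded to the other end, C8. Partner B carries a fluoromethyl group on its carbonyl carbon C3. Two bonds form, C6-C3 and C8-O7. C5-C4 rises to a double bond, and C6-C5, C4-C8 and C3-O7 each drop to a single bond. The ring of the product `CC(C)(C)[C:5]1=[CH:4][CH2:8][O:7][C@H:3](CF)[CH2:6]1` holds six atoms: C3, C6, C5, C4, C8 and O7.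

The forecaster argued that C6 would be the nucleophilic end and C3 the electrophilic one. It reasoned that the fluoromethyl group would withdraw electron density by induction. It reasoned that the carbonyl would thereby become more electrophilic and that the barrier should sit a little under that of a plain alkyl aldehyde. The forecaster expected the tert-butyl group to help mainly through donation. The forecaster thought that the strength of the carbonyl pi bond would still weigh against the reaction. It also thought that the need for an s-cis diene would weigh against it, and, mistakenly, that the tert-butyl group would mildly disfavour that arrangement, which a bulky group on C5 in fact favours by crowding the s-trans form. The forecaster inferred a figure for the barrier from this balance.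

For the transition state the forecaster expected a clear difference between the two new bonds. It expected C6-C3 to be advanced, since that bond would join the nucleophilic C6 to the electrophilic C3. It expected C8-O7 to stay considerably longer, since the interaction of the oxygen lone pair should develop later and oxygen should be the less polarisable terminus. The forecaster judged the overall degree of bond formation to be intermediate. It concluded that the transition state would be central, neither reactant-like nor product-like.

The calculation can now be taken item by item, beginning with the energy. Unless something else is named, barriers are counted from the separated molecules and given in electronic energy, in the gas phase, at ωB97M-V/def2-TZVP//B3LYP-D3(BJ)/def2-SVP. The climb divides into distortion and interaction: the 22.7 kcal/mol of electronic energy to distort partner A, the 13.7 kcal/mol of electronic energy to distort partner B and the electronic interaction energy of -22.8 kcal/mol between them add up to the barrier of 13.6 kcal/mol in electronic energy above the separated molecules at B3LYP-D3(BJ)/def2-SVP in the gas phase. The electronic distortion energy of partner B at B3LYP-D3(BJ)/def2-SVP in the gas phase, 13.7 kcal/mol, is smaller than that of partner A, 22.7 kcal/mol. The height of the saddle point itself comes out as a 20.7 kcal/mol barrier in electronic energy above the separated molecules at ωB97M-V/def2-TZVP//B3LYP-D3(BJ)/def2-SVP in the gas phase. The blind forecast of 25.0 kcal/mol for the barrier in electronic energy above the separated molecules at ωB97M-V/def2-TZVP//B3LYP-D3(BJ)/def2-SVP in the gas phase turned out 4.3 kcal/mol too high. For the step as a whole, the calculation reaches a reaction energy that comes to -33.4 kcal/mol in electronic energy between the separate, relaxed molecules of the two sides at ωB97M-V/def2-TZVP//B3LYP-D3(BJ)/def2-SVP in the gas phase.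

Now the geometry of the saddle point. The optimised structure has C6-C3 measuring 2.04 Å at the transition state, and the forecast of 2.05 Å for C6-C3 turned out 0.01 Å too long, which counts as a hit. On the side of the oxygen, the same structure shows C8-O7 measuring 2.12 Å. The forecast of 2.35 Å for C8-O7 turned out 0.23 Å too long. The closed ring has C6-C3 measuring 1.52 Å at the product end of the path and C8-O7 measuring 1.41 Å.

The frontier orbitals offer two gaps: the gap from the HOMO of partner B to the LUMO of partner A at B3LYP-D3(BJ)/def2-SVP, 6.9 eV, is larger than the gap from the HOMO of partner A to the LUMO of partner B at B3LYP-D3(BJ)/def2-SVP, 5.1 eV. By bond order is meant the Wiberg bond order in the IAO basis, by charge the IAO charge, at B3LYP-D3(BJ)/def2-SVP. Across the forming bonds, partner A has given up 0.24 e of charge at the transition state and partner B has taken up 0.24 e of charge at the transition state. The two new bonds carry a bond order of 0.47 for C6-C3 at the transition state and a bond order of 0.30 for C8-O7. The bonds of the diene stand at a bond order of 1.36 for C5-C4, a bond order of 1.40 for C6-C5 and a bond order of 1.54 for C4-C8. The carbonyl bond keeps a bond order of 1.46 for C3-O7. Measured along the whole path, C6-C3 has made 46% of its change in bond order, and C8-O7 has made 31% of its change in bond order. The two forming bonds have made 39% of their change in bond order on average. The blind forecast that the transition state would be central does not hold: the transition state is early.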